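`N#Cc1cccc(/[CH:3]=[CH:2]/[CH2:9][O:7][C:8](C(Cl)(Cl)Cl)=[NH:4])c1`

Two groups sit on the reacting atoms as drawn, a benzene ring on C3 and a trichloromethyl group on C8: `N#Cc1cccc(/[CH:3]=[CH:2]/[CH2:9][O:7][C:8](C(Cl)(Cl)Cl)=[NH:4])c1>>N#Cc1cccc([C@H:3]([CH:2]=[CH2:9])[NH:4][C:8](C(Cl)(Cl)Cl)=[O:7])c1`. As drawn, from left to right, this step is a [3,3]-sigmatropic rearrangement of an allylic imidate to an amide (the Overman type). In the reactant `N#Cc1cccc(/[CH:3]=[CH:2]/[CH2:9][O:7][C:8](=[NH:4])C(Cl)(Cl)Cl)c1`, the benzene ring carries a cyano group meta to C3, and C3 is joined to C2 by a double bond. C2 is bonded to the methylene carbon C9, which is bonded to O7. O7 is bonded to C8, and C8 has a double bond to N4, which bears one hydrogen. The step forms the N4-C3 bond and breaks the O7-C9 bond. C8-O7 rises to a double bond, and C9-C2 rises to a double bond. N4-C8 drops to a single bond, and C2-C3 drops to a single bond. At the saddle point, N4, C8, O7, C9, C2 and C3 form a ring of six atoms, and its shape is chair. In the product `[CH2:9]=[CH:2][C@H:3]([NH:4][C:8](=[O:7])C(Cl)(Cl)Cl)c1cccc(C#N)c1`, C3 bears N4 and is drawn with a defined configuration, C2 and C9 make up a terminal vinyl group, and C8 is the carbonyl carbon of an amide. One level throughout, B3LYP-D3(BJ)/def2-SVP, gas phase, geometries and harmonic frequencies included; in this class one molecule passes through the saddle point; each barrier is taken from the reactant at its lowest located minimum. The energy that vibrations keep at absolute zero, the zero-point energy, differs between starting point and saddle point: that difference is added to the electronic barrier. With zero-point energy the barrier of this step reads 29.0 kcal/mol, in electronic energy 30.5 kcal/mol: they differ by the correction, -1.5 kcal/mol. 226 steps of the class are counted: their median correction is -1.2 kcal/mol, and four of five run from -1.7 kcal/mol to -0.9 kcal/mol; this step's correction lies inside that range. With 1.2 kcal/mol taken off, the electronic barrier met the barrier with zero-point energy within 0.5 kcal/mol in at least four of five counted steps; the same serves for a further step of the class. Tried on this step: 30.5 kcal/mol with 1.2 kcal/mol taken off comes to 29.3 kcal/mol; the calculation gives 29.0 kcal/mol: 0.3 kcal/mol off, inside the margin.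

How often such an estimate holds was counted on some computed cases of the class; for further cases it may hold less often.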